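`[H]/N=C/[CH:9](CC[C:2](C)=[O:1])[NH2:6]`

The bonds that change in this case lie in a ring of six atoms at the transition state: C9, H9, C2, O1, H6 and N6. The ring is read directly off the labelled reactant `[H]/N=C/[CH:9](CC[C:2](C)=[O:1])[NH2:6]`. C9 carries the hydrogen H9 and the amino nitrogen N6, which in turn carries H6. Two methylene groups link C9 to the ketone carbon C2, which is doubly bonded to O1 and bears a methyl group. C9 also bears an aldimine group, which is drawn unchanged on both sides of the reaction.

In the product `[H]/N=C/[C:9](CC[CH:2](C)[OH:1])=[N:6]\[H]` both hydrogens have changed places. The former H9 now stands on C2 and the former H6 on O1. In terms of bonds, C9-H9 breaks and C2-H9 forms; N6-H6 breaks and O1-H6 forms. Within the same ring, C9-N6 rises to a double bond and C2-O1 drops to a single bond. The ketone has become a secondary alcohol and the amine an imine, all within one molecule.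

The drawn structures leave several matters open. Where do the two hydrogens stand near the reactant end of the bond-changing stretch, and what is the energy there? Where on that stretch does the transition state lie, and how high is it? Do the transfers of H9 and of H6 occur together or one after the other?

Two conventions are needed for what comes next. For the energies, barriers are counted from the minimum at the reactant end of the path; unless something else is named they are given in electronic energy, in the gas phase, at B3LYP-D3(BJ)/def2-SVP. For the bonding, bond orders are Wiberg bond orders in the IAO basis and charges are IAO charges.

The place to begin is the reactant end of the stretch, with attention to the distances from H9 to C2 and from H6 to O1, set against the bonds that still hold these hydrogens. In the computed path, 2% into the stretch of the path in which the bonds change, the electronic energy at B3LYP-D3(BJ)/def2-SVP in the gas phase stands at 17.4 kcal/mol above the minimum at the reactant end of the path; C2-H9 is 1.90 Å long (bond order 0.05), O1-H6 is 1.81 Å long (0.06), C9-H9 is 1.14 Å long (0.83), N6-H6 is 1.02 Å long (0.86).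

The next thing to look for is the saddle point itself. According to the calculation, the transition state lies at 46% of the stretch of the path in which the bonds change. Its height comes out as a 39.9 kcal/mol barrier in electronic energy above the minimum at the reactant end of the path at B3LYP-D3(BJ)/def2-SVP in the gas phase. A single-point evaluation on the same geometry gives a 47.2 kcal/mol barrier in electronic energy above the minimum at the reactant end of the path at ωB97M-V/def2-TZVP//B3LYP-D3(BJ)/def2-SVP in the gas phase.

The question of sequence concerns the two hydrogens, one passing between the carbons and the other from nitrogen to oxygen. On the forming side, along the path C2-H9 changes before O1-H6. On the breaking side, along the path C9-H9 changes before N6-H6. How is this difference distributed at the saddle point? There, C2-H9 is further along than O1-H6 at the transition state, and at the transition state, C9-H9 is further along than N6-H6. As to the number of stages, the path has a single stage.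

What remains is the product end of the stretch, where the same four contacts are worth inspecting again, now with the former H9 attached to C2 and the former H6 attached to O1. Here 99% into the stretch of the path in which the bonds change, the electronic energy at B3LYP-D3(BJ)/def2-SVP in the gas phase stands at 14.7 kcal/mol above the minimum at the reactant end of the path; C2-H9 is 1.11 Å long (bond order 0.90), O1-H6 is 0.99 Å long (0.74), C9-H9 is 2.08 Å long (0.02), N6-H6 is 1.70 Å long (0.14).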